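What has to happen to the atoms in `O=[N+]([O-])c1cccc([CH2:7][C:5][Cl:9])c1>>O=[N+]([O-])c1cccc(/[CH:7]=[CH:5]\[Cl:9])c1`, and how do its two sides compare?

Two bonds carry the change as drawn: H7-C5 is the new bond, and H7-C7 is the bond that is lost. The step drawn here, read from left to right, is a 1,2-shift of hydrogen in a singlet carbene.

On the left stands a benzene ring with a nitro group and, meta to it, a two-carbon side chain. C7 is the ring-bound carbon of that chain, a methylene carbon with two hydrogens, and H7 is the one of the pair that changes carbon. C5, at the end of the chain, is the carbene carbon: it bears the chlorine Cl9 and no hydrogen.

On the right stands a chloroalkene on the same nitro-substituted ring. C7-C5 rises to a double bond, and C5 is now an alkene carbon. Each of the two alkene carbons carries one hydrogen, and the drawing places the ring and Cl9 on the same side of the double bond, the cis arrangement. Each side of the arrow is a single molecule, and both hold the same atoms, so the two are isomers.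

In this class one molecule becomes another; the two reaction energies told here are taken between the reactant and the product, each at its lowest located minimum, as the product side's energy less the reactant side's; the geometries, the harmonic frequencies and the energies all come from one level, B3LYP-D3(BJ)/def2-SVP in the gas phase. This step's reaction energy is -64.5 kcal/mol in electronic energy and -62.5 kcal/mol with zero-point energy: a correction of +2.0 kcal/mol. Zero-point energy is what vibrations hold even at absolute zero; the number of molecules stays the same, so no free motion is traded for vibration: the correction comes from vibrations that have grown stiffer or softer. For the 14,077 computed steps of whatever class in which one molecule becomes another, the largest with 26 non-hydrogen atoms, the corrections have their median at 0.0 kcal/mol; -0.9 kcal/mol to +1.8 kcal/mol holds four in five; for a step whose class is not counted, that gives: the electronic reaction energy as it stands, margin 1.8 kcal/mol. Within the class, over 117 counted steps, the correction has its median at +1.6 kcal/mol; +0.8 kcal/mol to +2.0 kcal/mol holds four of five; the step told here stands at the upper end of that range. For a further step of the class: add 1.6 kcal/mol to its electronic reaction energy to obtain the one with zero-point energy; margin 0.8 kcal/mol, as far as that range reaches from the median; what the margin covers is the correction's spread, not the error of a reaction energy. Here the rule by the count of molecules leaves -64.5 kcal/mol as it stands, and the calculation gives -62.5 kcal/mol: a gap of 2.0 kcal/mol, outside that rule's margin of 1.8 kcal/mol. The class's rule yields -64.5 kcal/mol plus 1.6 kcal/mol, that is -62.9 kcal/mol, and leaves 0.4 kcal/mol to the computed -62.5 kcal/mol: inside the class's margin of 0.8 kcal/mol; here the class's rule comes nearer.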